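Bonds to make and break, read off the drawing `CC[C:3](=[CH2:1])[CH:4]=[O:5].C1C[CH:7]=[CH:2]1>>CC[C:3]1=[CH:4][O:5][C@@H:7]2CC[C@@H:2]2[CH2:1]1`: C1-C2 and O5-C7 form, C1-C3, C4-O5 and C2-C7 each drop to a single bond, and C3-C4 rises to a double bond. As drawn, from left to right, this step is a hetero-Diels-Alder reaction of a heterodiene with an alkene.

The heterodiene is `[CH2:1]=[C:3]([CH:4]=[O:5])CC`, an open-chain aldehyde. C4 is the aldehyde carbon: it bears one hydrogen, is double-bonded to O5 and is attached to C3. C3 carries an ethyl group and is double-bonded to C1, a methylene end. The four atoms of the heterodiene run C1, C3, C4, O5. The alkene is `[CH:7]1=[CH:2]CC1`, cyclobutene. C2 and C7 are its two double-bonded carbons, each bearing one hydrogen and one ring methylene.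

C1, the methylene end, joins C2, and O5, the carbonyl oxygen, joins C7. The product `CC[C:3]1=[CH:4][O:5][C@@H:7]2CC[C@@H:2]2[CH2:1]1` has a new six-membered ring of five carbons and O5, and this ring shares C2 and C7 with the four-membered ring. C1 is now a ring methylene, C4 a ring carbon with one hydrogen, and O5 an ether oxygen. C2 and C7 are drawn as stereocentres, each with one hydrogen.

Measured from the separated molecules, the two barriers share one level, B3LYP-D3(BJ)/def2-SVP, which also gave geometries and harmonic frequencies; each gas counts as ideal, 1 atm, 298.15 K; in this class two molecules meet at the saddle point. A free energy of activation holds more than the electronic barrier: the changes in zero-point energy and thermal enthalpy, and the entropy change times minus the temperature. In electronic energy the barrier is 16.7 kcal/mol, in free energy 30.4 kcal/mol: this step's correction comes to +13.7 kcal/mol. At the saddle point the two partners travel and tumble as one body; the free motion that is lost shows in the entropy term, +13.0 kcal/mol by itself. 153 of this class's steps give a median correction of +14.6 kcal/mol; their middle four fifths span +13.8 kcal/mol to +15.5 kcal/mol; the step told here lies under that range. The rule to carry over: electronic barrier plus 14.6 kcal/mol gives the barrier in free energy, within 0.9 kcal/mol for at least four in five counted steps. On this step the rule predicts 31.3 kcal/mol, the calculation finds 30.4 kcal/mol, 0.9 kcal/mol away, inside the margin; the margin is the greater distance from the median to an end of the range, so a step past the end nearer the median may still fall inside it.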